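Which end of `C#CCOC(C)C` bonds to which carbon of `O=C=C(F)F` when the two molecules close a four-membered ring?

Start with the labelled partners. In `O=[C:3]=[C:5](F)F` the carbon C3 carries the oxygen through a double bond, C5 carries the two fluorines, and a double bond joins C3 to C5. In `CC(C)OC[C:8]#[CH:2]` the triple bond runs between C8 and C2. C2 is the terminal carbon and holds one hydrogen. C8 holds the methylene group that leads through an oxygen to the isopropyl group.

C3 and C5 each take one new bond, and C8 and C2 are the two carbons on offer. That leaves two pairings. On the substituted carbon to carbonyl carbon path, drawn as `O=[C:3]=[C:5](F)F.CC(C)OC[C:8]#[CH:2]>>CC(C)OC[C:8]1=[CH:2][C:5](F)(F)[C:3]1=O`, C3-C8 forms and C5-C2 forms. In the product `CC(C)OCC1=CC(F)(F)C1=O`, the ring carbon that bears the side chain is bonded directly to the carbonyl carbon.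

On the unsubstituted carbon to carbonyl carbon path, drawn as `O=[C:3]=[C:5](F)F.CC(C)OC[C:8]#[CH:2]>>CC(C)OC[C:8]1=[CH:2][C:3](=O)[C:5]1(F)F`, C3-C2 forms and C5-C8 forms. In the product `CC(C)OC[C:8]1=[CH:2][C:3](=O)[C:5]1(F)F`, the ring carbon that bears the side chain is bonded directly to the carbon with the two fluorines. On both paths C5-C3 drops to a single bond, and a double bond stays between C8 and C2 in the ring.

Two matters stand open. How high is the barrier on each path? And what sets the two transition states apart?

To follow the bonds on their way, one convention comes in: the charges are IAO charges and the bond orders are of Wiberg's kind, in the IAO basis, at B3LYP-D3(BJ)/def2-SVP. At which point of the path does each transition state stand? In the calculation, the transition state is early in both paths. Next to that, the two paths are about the same in the mean share of their change in bond order that the two forming bonds have made, the charge on C5 and the charge on C3, all at the transition state.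

Now the height of each barrier: unless something else is named, barriers are counted from the separated molecules and given in electronic energy, in the gas phase, at ωB97M-V/def2-TZVP//B3LYP-D3(BJ)/def2-SVP. Counted this way, from the unsubstituted carbon to carbonyl carbon path to the substituted carbon to carbonyl carbon path the barrier in electronic energy above the separated molecules at ωB97M-V/def2-TZVP//B3LYP-D3(BJ)/def2-SVP in the gas phase goes up by 1.7 kcal/mol, from 5.5 kcal/mol to 7.2 kcal/mol. The unsubstituted carbon to carbonyl carbon path is favoured over the substituted carbon to carbonyl carbon path, of the paths computed.

And the two products, once each ring is closed and relaxed? The reaction energy in electronic energy between the separate, relaxed molecules of the two sides at ωB97M-V/def2-TZVP//B3LYP-D3(BJ)/def2-SVP in the gas phase on the unsubstituted carbon to carbonyl carbon path, -74.8 kcal/mol, and that on the substituted carbon to carbonyl carbon path, -74.2 kcal/mol, are about the same.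

The transition states come next. C3 takes one new bond on each path and C5 the other. Which of the pair has come further? At the transition state of the unsubstituted carbon to carbonyl carbon path, C3-C2 is further along than C5-C8. For the other pairing, C3-C8 is further along than C5-C2 at the transition state of the substituted carbon to carbonyl carbon path.

How evenly do the two new bonds grow on each path? The synchronicity at the transition state of the substituted carbon to carbonyl carbon path, 0.44, is larger than that at the transition state of the unsubstituted carbon to carbonyl carbon path, 0.35.

What charge do the two carbons of the former triple bond carry at the saddle point, where each meets a different partner on the two paths? The calculation shows C2 with a charge of -0.17 e at the transition state of the unsubstituted carbon to carbonyl carbon path beside C8 with a charge of 0.06 e. The other pairing has C2 with a charge of -0.13 e at the transition state of the substituted carbon to carbonyl carbon path beside C8 with a charge of 0.00 e.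

Finally, how do the two barriers read with the method used for the geometries? The barrier in electronic energy above the separated molecules at B3LYP-D3(BJ)/def2-SVP in the gas phase on the substituted carbon to carbonyl carbon path, 2.6 kcal/mol, is higher than that on the unsubstituted carbon to carbonyl carbon path, 0.2 kcal/mol.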